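What sits on the reacting atoms of `CC(=O)/[CH:9]=[N+:5](/C)[O-:2].C[C:1](C)=[CH:7]OC(F)(F)F>>CC(=O)[C@@H:9]1[N:5](C)[O:2][C:1](C)(C)[C@@H:7]1OC(F)(F)F`? C9 carries an acetyl group and a hydrogen, and it is double-bonded to N5. N5, formally positive, bears a methyl group and O2, formally negative. C1 carries two methyl groups, while C7, its partner in the double bond, carries a hydrogen and a trifluoromethoxy group. As drawn, from left to right, this step is a 1,3-dipolar cycloaddition of a nitrone to an alkene. Two bonds form, C9-C7 and O2-C1, and a ring of five atoms closes. C9-N5 and C7-C1 each drop to a single bond. The saddle point in question is exo, with the acetyl carbonyl group s-trans to the C9-N5 double bond.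

What would the height of the barrier depend on? The forecaster thought that the two methyl groups on C1 would make O2-C1 harder to form, and it reasoned that the trifluoromethyl group would weaken the donation from the ether oxygen into the double bond. The forecaster expected a barrier raised by both effects. And the energy of the whole step? The forecaster reasoned that two sigma bonds would replace the carbon-carbon pi bond and the pi system of C9, N5 and O2, and it expected a clearly exothermic step.

How high, then, does the saddle point stand? Unless something else is named, barriers are counted from the separated molecules and given in electronic energy, in the gas phase, at ωB97M-V/def2-TZVP//B3LYP-D3(BJ)/def2-SVP. On that footing the calculation reaches a barrier that comes to 17.7 kcal/mol in electronic energy above the separated molecules at ωB97M-V/def2-TZVP//B3LYP-D3(BJ)/def2-SVP in the gas phase. The blind forecast of 15.5 kcal/mol for the barrier in electronic energy above the separated molecules at ωB97M-V/def2-TZVP//B3LYP-D3(BJ)/def2-SVP in the gas phase turned out 2.2 kcal/mol too low.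

Can that one number be trusted as the whole answer? Zero-point energy has to be asked about next. With it the calculation arrives at a barrier that comes to 18.4 kcal/mol in electronic energy with zero-point energy above the separated molecules at ωB97M-V/def2-TZVP//B3LYP-D3(BJ)/def2-SVP in the gas phase. And enthalpy? Here the computed climb is a barrier that comes to 18.0 kcal/mol in enthalpy above the separated molecules at ωB97M-V/def2-TZVP//B3LYP-D3(BJ)/def2-SVP in the gas phase. What of free energy? The barrier, counted from the separated molecules, rises by 14.7 kcal/mol when free energy (harmonic, 1 atm) takes the place of electronic energy at B3LYP-D3(BJ)/def2-SVP in the gas phase. That leaves a barrier that comes to 32.4 kcal/mol in free energy (harmonic, 1 atm) above the separated molecules at ωB97M-V/def2-TZVP//B3LYP-D3(BJ)/def2-SVP in the gas phase. Do the low modes change the answer? Treated after Grimme, they give a barrier that comes to 32.9 kcal/mol in free energy (low modes after Grimme, 1 atm) above the separated molecules at ωB97M-V/def2-TZVP//B3LYP-D3(BJ)/def2-SVP in the gas phase.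

One choice remains to be examined. For dissolved molecules the standard state of a free energy is a fixed concentration of each species, the molar scale, in place of a fixed pressure. On that scale the harmonic treatment gives a barrier that comes to 30.5 kcal/mol in free energy (harmonic, 1 M) above the separated molecules at ωB97M-V/def2-TZVP//B3LYP-D3(BJ)/def2-SVP in the gas phase. The Grimme treatment yields a barrier that comes to 31.0 kcal/mol in free energy (low modes after Grimme, 1 M) above the separated molecules at ωB97M-V/def2-TZVP//B3LYP-D3(BJ)/def2-SVP in the gas phase.

Where does the step lead? The path ends with a reaction energy that comes to -14.3 kcal/mol in electronic energy between the minima at the two ends of the path at B3LYP-D3(BJ)/def2-SVP in the gas phase. The calculation also has a reaction energy that comes to -23.2 kcal/mol in electronic energy between the minima at the two ends of the path at ωB97M-V/def2-TZVP//B3LYP-D3(BJ)/def2-SVP in the gas phase. The two sides show a reaction energy that comes to -32.0 kcal/mol in electronic energy between the separate, relaxed molecules of the two sides at ωB97M-V/def2-TZVP//B3LYP-D3(BJ)/def2-SVP in the gas phase. The blind forecast of -26.0 kcal/mol for the reaction energy in electronic energy between the separate, relaxed molecules of the two sides at ωB97M-V/def2-TZVP//B3LYP-D3(BJ)/def2-SVP in the gas phase turned out 6.0 kcal/mol too high.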